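Question: what barrier and what transition state belong to the step `Fc1ccccc1[NH2+:4][BH3-:9].COC[N:2]=[CH2:5]>>Fc1ccccc1[NH:4][BH2:9].COC[NH:2][CH3:5]`?

The forecaster could see the structures, the bonds that change, the level and the medium, and it could see no number from the calculation. In the drawing, N4 carries H4, B9 and a fluorophenyl ring with its fluorine next to the point of attachment. B9 carries H9 and two other hydrogens. N4 bears a formal positive charge and B9 a formal negative one. In the second molecule N2 is joined to C5 by a double bond, C5 is a methylene end, and N2 carries the methoxymethyl group. As drawn, H4-N2 and H9-C5 form, while H4-N4 and B9-H9 break, and C5-N2 drops to a single bond.

As drawn, from left to right, this step is a transfer of two hydrogens from an amine borane to an imine. Partner A is `[BH3-:9][NH2+:4]c1ccccc1F`, which bears H4, N4, H9 and B9, and partner B is `[CH2:5]=[N:2]COC`, which bears N2 and C5.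

The forecaster reasoned that the fluorophenyl ring on N4 would pull electron density away from the boron. It expected that pull to bind H9 more tightly to B9. The forecaster thought that the methoxymethyl group on N2 would draw electron density from C5, and it reasoned that C5 should then accept H9 readily. It expected the less willing boron to push the barrier up. The forecaster expected B9-H9 to be stretched at the transition state, and it expected H9-C5 to be still long there. It concluded that the transition state would sit near the middle of the path.

The calculation now takes over, starting from the shape of the path. The path runs in one stage. The energies come next. Unless the sentence names something else, read every energy as electronic energy at B3LYP-D3(BJ)/def2-TZVP on geometries from B3LYP-D3(BJ)/def2-SVP in the gas phase and every barrier as measured from the separated molecules.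

The opening question is what the two partners spend on changing shape. Partner A comes in with an electronic distortion energy of partner A of 27.4 kcal/mol at B3LYP-D3(BJ)/def2-SVP in the gas phase, and partner B comes in with an electronic distortion energy of partner B of 6.3 kcal/mol at B3LYP-D3(BJ)/def2-SVP in the gas phase. The contact between them brings an electronic interaction energy of -33.6 kcal/mol between the two distorted partners at the transition state at B3LYP-D3(BJ)/def2-SVP in the gas phase. On the frontier orbitals, the gap from the HOMO of partner A to the LUMO of partner B at B3LYP-D3(BJ)/def2-SVP, 6.6 eV, is larger than the gap from the HOMO of partner B to the LUMO of partner A at B3LYP-D3(BJ)/def2-SVP, 5.8 eV. For the step as a whole, from one side of the arrow to the other, the calculation arrives at a -35.9 kcal/mol reaction energy at B3LYP-D3(BJ)/def2-TZVP//B3LYP-D3(BJ)/def2-SVP in the gas phase, in electronic energy, between the separate, relaxed molecules of the two sides. The exam asks for the height of the step, and that comes out as a 6.1 kcal/mol barrier at B3LYP-D3(BJ)/def2-TZVP//B3LYP-D3(BJ)/def2-SVP in the gas phase, in electronic energy, above the separated molecules. The blind forecast of 22.0 kcal/mol for the barrier in electronic energy above the separated molecules at B3LYP-D3(BJ)/def2-TZVP//B3LYP-D3(BJ)/def2-SVP in the gas phase was 15.9 kcal/mol too high.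

The geometry is the next matter. At C5, where H9 arrives, the optimised structures have H9-C5 measuring 1.11 Å at the product end of the path and H9-C5 measuring 1.69 Å at the transition state. The forecast of 1.50 Å for H9-C5 was 0.19 Å too short. At the boron end the bond runs from B9-H9 measuring 1.23 Å at the reactant end of the path to B9-H9 measuring 1.32 Å at the transition state. The forecast of 1.40 Å for B9-H9 was 0.08 Å too long, which counts as a hit. For H4 the calculation has H4-N4 measuring 1.27 Å and H4-N2 measuring 1.30 Å.

There remains the matter of how far each bond has come. By bond order is meant the Wiberg bond order in the IAO basis, by charge the IAO charge, at B3LYP-D3(BJ)/def2-SVP. Beside the four transferring bonds stand C5-N2 with a bond order of 1.56 at the transition state and B9-N4 with a bond order of 0.90. At the transition state, H4-N4 and H4-N2 are about equally far along, and at the transition state, B9-H9 and H9-C5 are about equally far along. On average the four forming and breaking bonds stand at 34% of their change in bond order at the transition state. As to the look of the transition state, the blind forecast that the transition state would be central does not hold: the saddle point is early.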